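Bonds to sort out in `C[CH2:5][O:3]N.N/[CH:1]=[CH:6]\N>>C[CH2:5][CH:1](N)[CH:6](N)[O:3]N`: C5-C1 and O3-C6 are the new bonds, and C5-O3 is lost. The bonds that change in this step: a carbon-carbon bond forms, a carbon-oxygen bond forms, a carbon-oxygen bond breaks and a carbon-carbon double bond becomes a single bond; the members of its class, steps that start from two molecules, drawn from a public data set and recomputed here, share this pattern. Of a structure only the changing bonds, and which of them have an atom in common, decide on membership; 10 non-hydrogen atoms is the largest member's size.

One partner is ethoxyamine: O3 carries the ethyl group through its methylene carbon C5 and, on its other side, an amino group. Besides O3, C5 bears a methyl group and two hydrogens. The other partner is an ethene with an amino group on each alkene carbon, the two groups drawn cis. C1 and C6 are those alkene carbons, each with one amino group and one hydrogen. Both molecules are drawn neutral. The step adds the C5 and O3 ends of the ethoxyamine across the double bond, C5 bonding to C1 and O3 bonding to C6, and C6-C1 drops to a single bond. At the saddle point the reacting atoms C5, O3, C6 and C1 form a ring of four atoms. New in the open-chain product is a four-carbon backbone: methyl carbon, C5, C1, C6. C1 now bears C5, and C6 bears O3 next to its amino group, with O3 keeping its own amino group. The drawing gives no configuration at C1 or C6.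

Both barriers are electronic energies in the gas phase, counted from the separated molecules, on geometries from B3LYP-D3(BJ)/def2-SVP. From B3LYP-D3(BJ)/def2-SVP to ωB97M-V/def2-TZVP this step's barrier goes from 65.2 kcal/mol to 75.5 kcal/mol: by +10.3 kcal/mol. That move has a median of +5.3 kcal/mol in its class (179 steps computed alike) and runs from +2.7 kcal/mol to +9.2 kcal/mol in eight of ten: this step lies over the upper end of that span. An estimate for a next step of the class computed alike: its barrier at B3LYP-D3(BJ)/def2-SVP and the class's median on top, 3.9 kcal/mol either way, for the barrier at ωB97M-V/def2-TZVP; eight of ten or more of the counted steps bear that out. 10.3 kcal/mol is this step's miss with nothing added, 5.0 kcal/mol its miss with the median added (65.2 kcal/mol gives 70.5 kcal/mol, against 75.5 kcal/mol at ωB97M-V/def2-TZVP); the second is outside the allowance. This step is one of the 179 steps counted.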